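The forecaster could see the two drawn reactants, the product, and the list of bonds that change; it could see no energy, no length and no bond order. The structures are `C#[C:9][NH2:1]` and `[CH2:8]=[CH:2]N`, and partner A is `C#[C:9][NH2:1]`, which bears N1 and C9, and partner B is `[CH2:8]=[CH:2]N`, which bears C2 and C8. As drawn, C8-C9 forms, C2-N1 forms and N1-C9 breaks. The carbon-carbon triple bond stands in the product as it stood in the reactant, and the amino group N1 ends on C2, which then bears two amino groups. The whole event reads `N[CH:2]=[CH2:8].C#[C:9][NH2:1]>>C#[C:9][CH2:8][CH:2](N)[NH2:1]`, and the four reacting atoms close a ring of four at the saddle point.

From this the forecaster reasoned toward a barrier. It reasoned that an exchange through four centres should cost both molecules a heavy distortion. The forecaster judged that the amino group on C2 would make C8 the attacking end, but it thought C9 would be a poor target for that attack. It reasoned that the departing nitrogen could find support only in the developing bond to C2, so that charge separation would give only weak help. A very high barrier was therefore expected. On the position of the saddle point, the forecaster argued that a step expected to be neither strongly downhill nor strongly uphill should have its transition state near the middle of the path. For the two new bonds, it thought that the transfer of nitrogen would drive the bond breaking, so that C2-N1 should be the shorter and C8-C9 the longer of the two at the saddle point.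

The calculation can now be taken item by item, geometry to begin with. The optimised saddle point has a single imaginary frequency of 307i cm-1, and C2-N1 makes up 97% of the stretching of the three forming and breaking bonds in the imaginary mode. The carbon-carbon contact in that structure is C8-C9 at 1.56 Å at the transition state, to be set beside C8-C9 at 1.46 Å at the product end of the path. The blind forecast of 2.15 Å for C8-C9 at the transition state was 0.59 Å too long. The nitrogen contact to the other molecule appears as C2-N1 at 2.04 Å, against C2-N1 at 1.46 Å at the product end of the path. For this distance, the blind forecast of 1.90 Å for C2-N1 at the transition state was 0.14 Å too short, which counts as a hit. But the guess that C2-N1 would be the shorter of the two new bonds at the saddle point did not hold. The bond that is to break stands as N1-C9 at 1.49 Å, having started as N1-C9 at 1.34 Å at the reactant end of the path.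

How far each bond has come is a question of bond orders, and by bond order is meant the Wiberg bond order in the IAO basis, by charge the IAO charge, at B3LYP-D3(BJ)/def2-SVP. On that scale C8-C9 has covered 84% of the way to its product bond order at the transition state, while C2-N1 has covered 41% of the way to its product bond order. For the breaking bond, N1-C9 has covered 26% of the way to its product bond order. As to sequence, along the path C2-N1 lags behind C8-C9, and the path runs in two stages through a single transition state, with no minimum between them. Averaged over the set, the three forming and breaking bonds have made 50% of their change in bond order on average at the transition state. Regarding the place of the saddle point on the path, the blind forecast that the transition state would be central holds: the saddle point is central.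

What remains is the height of the saddle point. Throughout, energies are given in electronic energy at ωB97M-V/def2-TZVP//B3LYP-D3(BJ)/def2-SVP in the gas phase, unless something else is named, and a barrier is counted from the separated molecules. Two other functionals were applied to the same geometries: one yields a barrier of 35.6 kcal/mol in electronic energy above the separated molecules at B3LYP-D3(BJ)/def2-SVP in the gas phase. The other yields a barrier of 43.1 kcal/mol in electronic energy above the separated molecules at M06-2X/def2-TZVP//B3LYP-D3(BJ)/def2-SVP in the gas phase. The reference treatment returns a barrier of 39.6 kcal/mol in electronic energy above the separated molecules at ωB97M-V/def2-TZVP//B3LYP-D3(BJ)/def2-SVP in the gas phase. Against that value, the blind forecast of 58.0 kcal/mol for the barrier in electronic energy above the separated molecules at ωB97M-V/def2-TZVP//B3LYP-D3(BJ)/def2-SVP in the gas phase was 18.4 kcal/mol too high.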